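Start with what sits around the ring in `O=[C:1]1[CH:3]=[C:7](c2ccncc2)[C@@H:6]1Cl`. It is a four-membered ring of C1, C3, C7 and C6. C1 carries the carbonyl oxygen. C3 carries one hydrogen and is double-bonded to C7, and C7 carries the pyridyl group. C6 is the saturated ring carbon, with one hydrogen and the chlorine on it, and it is bonded to both C1 and C7.

The ring can open by breaking C1-C6. In the same step C1-C3 rises to a double bond, C7-C6 rises to a double bond and C3-C7 drops to a single bond. That leaves a ketene at one end of the chain and a chlorinated alkene at the other. Both rival paths change exactly these bonds, and they go by the name of the alkene they give. One ends in the Z-alkene, `O=C=C/C(=C/Cl)c1ccncc1`, and the other in the E-alkene, `O=C=C/C(=C\Cl)c1ccncc1`. With atom labels, the Z-alkene path is `O=[C:1]1[CH:3]=[C:7](c2ccncc2)[C@@H:6]1Cl>>O=[C:1]=[CH:3]/[C:7](c1ccncc1)=[CH:6]/Cl` and the E-alkene path is `O=[C:1]1[CH:3]=[C:7](c2ccncc2)[C@@H:6]1Cl>>O=[C:1]=[CH:3]/[C:7](c1ccncc1)=[CH:6]\Cl`.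

The forecaster reasoned that the chlorine on C6 would turn outward on the Z-alkene path and inward on the E-alkene path. It pictured the outward chlorine ending up beside the pyridyl group and the inward chlorine beside C3. The forecaster argued that an inward chlorine would push its lone pairs into the region of the breaking C1-C6 bond, and that this would cost energy. It expected an outward chlorine to keep those lone pairs clear of that region and to interact favourably with the emptying bond. The forecaster mistakenly thought that an inward chlorine would also come close to the hydrogen on C3, but that hydrogen points away from the chlorine as the ring opens. The forecaster judged that the pyridyl group would help both paths equally. The forecaster expected that the Z-alkene path would have the lower barrier. It reasoned that chlorine would be a weak donor through its lone pairs, and that this would limit the gap. The forecaster guessed a figure for that gap.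

Unless something else is named, an energy here is an electronic energy at ωB97M-V/def2-TZVP on geometries from B3LYP-D3(BJ)/def2-SVP in the gas phase, and a barrier is counted from the reactant at its lowest located minimum. The blind forecast that the Z-alkene path would have the lower barrier holds: the barrier in electronic energy above the reactant at its lowest located minimum at ωB97M-V/def2-TZVP//B3LYP-D3(BJ)/def2-SVP in the gas phase on the E-alkene path, 34.5 kcal/mol, is higher than that on the Z-alkene path, 26.0 kcal/mol. On the size of the gap, the blind forecast of 4.0 kcal/mol for the gap by which the Z-alkene path would lie below the other, both barriers taken in electronic energy above the reactant at its lowest located minimum at ωB97M-V/def2-TZVP//B3LYP-D3(BJ)/def2-SVP in the gas phase, came out 4.5 kcal/mol too small.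

Set side by side, the barrier in electronic energy above the reactant at its lowest located minimum at ωB97M-V/def2-TZVP//B3LYP-D3(BJ)/def2-SVP in the gas phase of the Z-alkene path lies 8.5 kcal/mol below that of the E-alkene path. The Z-alkene path is favoured over the E-alkene path, of the paths computed.

How far along is each transition state? By bond order is meant the Wiberg bond order in the IAO basis, by charge the IAO charge, at B3LYP-D3(BJ)/def2-SVP. The Z-alkene transition state is central, while the E-alkene transition state is late.

Now the charges at the two ends of C1-C6. At the carbonyl end the calculation has 0.40 e on C1 at the Z-alkene transition state beside 0.42 e on C1 at the E-alkene transition state. At the chlorine-bearing end, the charge on C6 at the E-alkene transition state, -0.25 e, and that at the Z-alkene transition state, -0.24 e, are about the same.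

The two products are different alkenes, each counted against the reactant. The reaction energy in electronic energy between the separate, relaxed molecules of the two sides at ωB97M-V/def2-TZVP//B3LYP-D3(BJ)/def2-SVP in the gas phase on the E-alkene path, -0.8 kcal/mol, is lower than that on the Z-alkene path, 1.1 kcal/mol.

A second look at the two barriers comes from the method used for the geometries, where the barrier in electronic energy above the reactant at its lowest located minimum at B3LYP-D3(BJ)/def2-SVP in the gas phase on the Z-alkene path, 23.1 kcal/mol, is lower than that on the E-alkene path, 32.4 kcal/mol.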